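Which bonds change when this boron-nitrogen compound reacts with this carbonyl compound, and how does the path run?

Good question. Let us begin at the reactant end of the path, with the two molecules exactly as drawn on the left of the reaction: `COC[NH2+:4][BH3-:5].C[C@@H](Cl)[CH:2]=[O:8]>>COC[NH:4][BH2:5].C[C@@H](Cl)[CH2:2][OH:8]`.

As drawn, from left to right, this step is a transfer of two hydrogens from an amine borane to a carbonyl group.

Take the left side atom by atom. In the boron compound, N4 carries H4 and a second hydrogen, and it is bonded to B5 and to a methylene carbon that bears a methoxy group. B5 carries H5 and two further hydrogens. N4 is drawn with a plus sign and B5 with a minus sign. In the other molecule, C2 is doubly bonded to O8 and carries one hydrogen, and its neighbouring carbon holds a chlorine and a methyl group; that carbon keeps its substituents on the right side.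

Now compare the two sides. H5 leaves B5 and ends on C2; H4 leaves N4 and ends on O8. So two bonds form, H5-C2 and H4-O8, and two break, B5-H5 and H4-N4, and C2-O8 drops to a single bond. On the right, the signs on N4 and B5 are gone, and O8 carries a hydrogen.

With these bonds named, we can turn to the calculation. The setting, unless another is named: electronic energy, B3LYP-D3(BJ)/def2-SVP, the gas phase, with a barrier measured from the complex of the two partners. By bond order is meant the Wiberg bond order in the IAO basis.

Where does the transition state lie? The transition state lies at 46% of the stretch of the path in which the bonds change.

How high is it? The climb comes out as a 6.3 kcal/mol barrier in electronic energy above the complex of the two partners at B3LYP-D3(BJ)/def2-SVP in the gas phase. Beside it the calculation places a 10.0 kcal/mol barrier in electronic energy above the complex of the two partners at ωB97M-V/def2-TZVP//B3LYP-D3(BJ)/def2-SVP in the gas phase.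

How far have the bond changes come there? Judged by how far the bond changes have come at the transition state, 34% on average (under 40% early, over 60% late), the transition state is early; the per cent of the stretch says where it lies on the way, which is another measure. The path has a single stage.

What lengths and bond orders do H4-O8, H5-C2, H4-N4 and B5-H5 have at the middle of the stretch? 50% into the stretch of the path in which the bonds change, the electronic energy at B3LYP-D3(BJ)/def2-SVP in the gas phase stands at 6.0 kcal/mol above the complex of the two partners; H4-O8 is 1.35 Å long (bond order 0.32), H5-C2 is 1.34 Å long (0.48), H4-N4 is 1.17 Å long (0.57), B5-H5 is 1.41 Å long (0.45).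

And what do the same four, H4-O8, H5-C2, H4-N4 and B5-H5, show near the end of the stretch? 97% into that stretch the energy stands at -16.7 kcal/mol; H4-O8 is 0.97 Å long (bond order 0.80), H5-C2 is 1.11 Å long (0.88), H4-N4 is 1.89 Å long (0.07), B5-H5 is 1.98 Å long (0.06).

At 97% of that stretch the path is not yet at its end: the energy there lies 6.9 kcal/mol above the minimum at the product end of the path. For the whole step, the calculation finds a -23.6 kcal/mol reaction energy in electronic energy between the minima at the two ends of the path at B3LYP-D3(BJ)/def2-SVP in the gas phase.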